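Which way round does the azide `[N-]=[N+]=Nc1ccc(Cl)cc1` add to the alkene `C=C(C)OC`, and what does the calculation tell us about the two orientations?

Let us start with what the two orientations share. Each begins from the same pair of molecules, and it helps to write them with labels on the reacting atoms: `Clc1ccc([N:9]=[N+:8]=[N-:7])cc1` and `CO[C:2](C)=[CH2:1]`. Read the azide along its chain of three nitrogens: N9 carries the chlorophenyl ring, N8 stands next to it, and N7 is the terminal atom. In the other molecule, C1 is a methylene end, while C2 carries the methoxy group and the methyl group. In either orientation, two new bonds form in the same step, each joining an end of the nitrogen chain to one of the two carbons. Each product is a five-membered ring that holds N9, N8, N7, C1 and C2. You can also see from the drawings that C1-C2 and N8-N9 each drop to a single bond on both paths. At the transition state of each path, the reacting atoms form a ring of five atoms.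

Now for the fork, which lies in which carbon meets which nitrogen. On the substituted carbon at terminal nitrogen path, the reaction is `Clc1ccc([N:9]=[N+:8]=[N-:7])cc1.CO[C:2](C)=[CH2:1]>>CO[C@:2]1(C)[N:7]=[N:8][N:9](c2ccc(Cl)cc2)[CH2:1]1`. Here N9-C1 and N7-C2 form, and C2 ends up bonded to the terminal N7. On the substituted carbon at substituted nitrogen path, the reaction is `Clc1ccc([N:9]=[N+:8]=[N-:7])cc1.CO[C:2](C)=[CH2:1]>>CO[C@:2]1(C)[N:9](c2ccc(Cl)cc2)[N:8]=[N:7][CH2:1]1`. Here N9-C2 and N7-C1 form, and C2 ends up bonded to N9, the atom that carries the ring.

That leaves three open questions. How far has each new bond come at the transition state? How high is each barrier? In what do the two transition states differ?

We need a measure for the bonds. By bond order is meant the Wiberg bond order in the IAO basis, by charge the IAO charge, at B3LYP-D3(BJ)/def2-SVP.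

Take the substituted carbon at terminal nitrogen path first. For its two new bonds, N9-C1 has covered 34% of the way to its product bond order at the transition state of the substituted carbon at terminal nitrogen path, and N7-C2 has covered 34% of the way to its product bond order. Turn now to the substituted carbon at substituted nitrogen path, where N9-C2 has covered 23% of the way to its product bond order at the transition state of the substituted carbon at substituted nitrogen path, and N7-C1 has covered 44% of the way to its product bond order. Placing both paths on the reaction coordinate, the transition state is early in both paths.

Next we come to the energies. The level is ωB97M-V/def2-TZVP//B3LYP-D3(BJ)/def2-SVP in the gas phase, the energies are given in electronic energy and a barrier is counted from the separated molecules, unless something else is named. How high is each barrier? In the calculation, from the substituted carbon at substituted nitrogen path to the substituted carbon at terminal nitrogen path the barrier in electronic energy above the separated molecules at ωB97M-V/def2-TZVP//B3LYP-D3(BJ)/def2-SVP in the gas phase goes up by 7.3 kcal/mol, from 19.5 kcal/mol to 26.8 kcal/mol. With that gap in hand, the substituted carbon at substituted nitrogen path is favoured over the substituted carbon at terminal nitrogen path, of the paths computed. For a second look at the barriers, the barrier in electronic energy above the separated molecules at B3LYP-D3(BJ)/def2-SVP in the gas phase on the substituted carbon at substituted nitrogen path, 12.0 kcal/mol, is lower than that on the substituted carbon at terminal nitrogen path, 19.9 kcal/mol. And for the two products, the computed comparison is that the reaction energy in electronic energy between the separate, relaxed molecules of the two sides at ωB97M-V/def2-TZVP//B3LYP-D3(BJ)/def2-SVP in the gas phase on the substituted carbon at substituted nitrogen path, -30.4 kcal/mol, is lower than that on the substituted carbon at terminal nitrogen path, -28.7 kcal/mol.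

Now let us look inside the transition states. Which new bond has come further on the substituted carbon at substituted nitrogen path? There, at the transition state of the substituted carbon at substituted nitrogen path, N7-C1 is further along than N9-C2.

How is charge spread over the reacting atoms? The carbons carry charges of opposite sign on each path. The substituted carbon at terminal nitrogen path has a charge of 0.21 e on C2 at the transition state of the substituted carbon at terminal nitrogen path beside a charge of -0.28 e on C1. Its rival has a charge of 0.28 e on C2 at the transition state of the substituted carbon at substituted nitrogen path beside a charge of -0.35 e on C1. At the terminal nitrogen, the charge on N7 at the transition state of the substituted carbon at terminal nitrogen path, -0.20 e, is more negative than that at the transition state of the substituted carbon at substituted nitrogen path, -0.16 e. At the nitrogen that carries the ring, the charge on N9 at the transition state of the substituted carbon at terminal nitrogen path, -0.17 e, is more positive than that at the transition state of the substituted carbon at substituted nitrogen path, -0.24 e.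

Does the charge on N9 at the transition state go along with the barrier here?

In this pair the lower barrier in electronic energy above the separated molecules at ωB97M-V/def2-TZVP//B3LYP-D3(BJ)/def2-SVP in the gas phase goes with the more negative charge on N9 at the transition state.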